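How far have the new bonds of this nitrile sulfide and this alkyne come at the saddle point of their reaction?

Let us begin at the reactant end of the path, with every bond still as drawn on the left of this reaction: `Fc1c(F)c(F)c([C:7]#[N+:1][S-:2])c(F)c1F.C[C:4]#[C:5]CO>>C[c:4]1[c:7](-c2c(F)c(F)c(F)c(F)c2F)[n:1][s:2][c:5]1CO`. The step drawn here, read from left to right, is a 1,3-dipolar cycloaddition of a nitrile sulfide to an alkyne.

Take the two molecules one at a time. The nitrile sulfide `Fc1c(F)c(F)c([C:7]#[N+:1][S-:2])c(F)c1F` holds a chain of three atoms, C7, N1 and S2. C7 is joined to N1 by a triple bond, and N1 is joined to S2 by a single bond. As drawn, N1 carries a positive formal charge and S2 a negative one. S2 has no other neighbour, so it stands at the open end of the chain. C7 bears the pentafluorophenyl group: a benzene ring with a fluorine atom on each of its five remaining carbons, including both carbons next to the one attached to C7.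

The alkyne `C[C:4]#[C:5]CO` has its triple bond between C4 and C5, and neither of these carbons carries a hydrogen. C4 bears a methyl group. C5 bears a hydroxymethyl group, a methylene carbon with a hydroxyl group on it.

Now look across to the right-hand side. Two bonds form: C7-C4 and S2-C5. The new bond C7-C4 joins the carbon bearing the pentafluorophenyl group to the carbon bearing the methyl group. The new bond S2-C5 joins the sulfur end of the chain to the carbon bearing the hydroxymethyl group. No bond breaks outright. C7-N1 and C4-C5, the two triple bonds on the left, both end up as ring bonds.

The product `C[c:4]1[c:7](-c2c(F)c(F)c(F)c(F)c2F)[n:1][s:2][c:5]1CO` has a five-membered ring. Walking round it from C7, one meets N1, S2, C5 and C4, and then C7 again. The pentafluorophenyl group stays on C7, the methyl group on C4 and the hydroxymethyl group on C5, while N1 and S2 carry no group at all. Between these two ends of the path lies the saddle point.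

At B3LYP-D3(BJ)/def2-SVP in the gas phase: electronic energies, counted from the complex of the two partners; a bond's progress is the share made of its change in Wiberg bond order between the path's two ends. This step's barrier is 17.9 kcal/mol and its reaction energy -68.0 kcal/mol. The saddle point has C7-C4 at 2.40 Å (bond order 0.20) and S2-C5 at 2.68 Å (bond order 0.21). 17%: so far, on the mean, the two forming bonds have come at the saddle point; over 205 steps of the class, computed alike, the median is 18%, and the middle eight tenths run from 16% to 20%: this step lies at the lower edge of that span, within a point of its end. These steps split at their median reaction energy, -75.4 kcal/mol: the more downhill half has its saddle points at a median of 17%, the other half at 19%: in this class the bonds have come less far at the saddle points of the more downhill steps; this step is of the less downhill half. From class to class: of the 87 classes computed alike, the third whose median reaction energies are the most downhill (-107.9 kcal/mol to -31.5 kcal/mol) has its classes' saddle points at a median of 27%, the middle third 39%, the third at the uphill end (-9.5 kcal/mol to +39.7 kcal/mol) 51%; this step's class, at -75.4 kcal/mol, is of the first third; for related steps textbooks know this direction, the more downhill the earlier the saddle point, as the Hammond postulate. In this step's class the bonds have come within 2 points of the class's median in eight of ten or more of the steps: so much to allow for on a next step of the class; less far the more downhill that next step is. B3LYP-D3(BJ)/def2-SVP puts this step's reaction energy too high: on the same geometries ωB97M-V/def2-TZVP gives -79.4 kcal/mol. At ωB97M-V/def2-TZVP the median reaction energy for this step's class would be about -83 kcal/mol in place of -75.4 kcal/mol.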